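Two bonds have to be made in `CC(=O)[N-:3]/[N+:9](C)=[N:5]/C.C[CH:4]=[CH2:7]>>CC(=O)[N:3]1[N:9](C)[N:5](C)[C@H:4](C)[CH2:7]1`: N5-C4 and N3-C7. The step drawn here, read from left to right, is a 1,3-dipolar cycloaddition of an azimine to an alkene. The azimine `C/[N:5]=[N+:9](\C)[N-:3]C(C)=O` is an open chain of three nitrogen atoms. N3 carries an acetyl group and the formal negative charge, the central N9 carries a methyl group and the formal positive charge, and N5, joined to N9 by a double bond, carries another methyl group. The alkene is propene, `[CH2:7]=[CH:4]C`. Its double bond joins C4, which bears a methyl group and one hydrogen, to the methylene end C7. N5-N9 drops to a single bond, and C4-C7 drops to a single bond. The product `CC(=O)[N:3]1[CH2:7][C@@H:4](C)[N:5](C)[N:9]1C` is an uncharged five-membered ring made up of the three nitrogen atoms and the two former alkene carbons. In this ring C4 is a stereocentre bearing its methyl group, one hydrogen, N5 and C7, and C7 is a methylene carbon bonded to N3. The two barriers told here count from the separated molecules; in this class two molecules meet at the saddle point; all at B3LYP-D3(BJ)/def2-SVP in the gas phase, the geometries and harmonic frequencies too. The energy that vibrations keep at absolute zero, the zero-point energy, differs between starting point and saddle point: that difference is added to the electronic barrier. With zero-point energy the barrier of this step reads 9.7 kcal/mol, in electronic energy 7.7 kcal/mol: they differ by the correction, +2.0 kcal/mol. In the 198 steps counted for this class the median correction is +1.6 kcal/mol, four in five from +1.2 kcal/mol to +2.0 kcal/mol; this step's correction lies at the upper end of that range. Adding 1.6 kcal/mol to the electronic barrier of each of these steps gave the one with zero-point energy to within 0.4 kcal/mol in at least four cases in five: the margin to keep. The rule's answer for this step is 9.3 kcal/mol, the calculated barrier 9.7 kcal/mol; they part by 0.4 kcal/mol: inside the margin. This step's numbers are for its endo transition state. On the same geometries the more reliable ωB97M-V/def2-TZVP gives this step an electronic barrier of 15.3 kcal/mol.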